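`CCC(=O)[C:8]1=[CH:3][CH2:5][C:2](=O)[O:4][C@@H:6]1C`

The bonds that have to break are C5-C2 and C6-O4, in this reaction: `CCC(=O)[C:8]1=[CH:3][CH2:5][C:2](=O)[O:4][C@@H:6]1C>>CCC(=O)/[C:8]([CH:3]=[CH2:5])=[CH:6]\C.O=[C:2]=[O:4]`. As drawn, from left to right, this step is a retro-hetero-Diels-Alder loss of carbon dioxide from a 3,6-dihydro-2-pyranone to a diene.

What is the reactant? It is a six-membered ring of C2, O4, C6, C8, C3 and C5, with O4 as the ring oxygen. C2 is a lactone carbonyl carbon: it is bonded to O4 and bears an exocyclic oxygen. C3 and C8 share the one carbon-carbon double bond of the ring, and C5 is the methylene between C3 and C2.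

What sits at the reacting atoms? C8 bears a propanoyl group, attached through its carbonyl carbon. C6 is the stereocentre of the ring and bears a methyl group and one hydrogen. C3 bears one hydrogen and C5 bears two. The propanoyl group and the methyl group each lie outside the ring, and neither has a bond among those that change.

Which ring bonds are lost? Two bonds break: C5-C2 and C6-O4. These two bonds flank the unit of C2 and O4, so the ring opens at two places and C2 leaves with both of its oxygens.

What is new in the products? O4-C2 rises to a double bond, which completes carbon dioxide. In the open-chain fragment, C5-C3 rises to a double bond, C8-C6 rises to a double bond, and C3-C8 drops to a single bond. C5 is now a terminal methylene, and C6, with its methyl group and hydrogen, is a stereocentre no longer.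

The geometries come from B3LYP-D3(BJ)/def2-SVP; the barriers, electronic energies in the gas phase, count from the reactant at its lowest located minimum. 38.5 kcal/mol at B3LYP-D3(BJ)/def2-SVP, 35.7 kcal/mol at B3LYP-D3(BJ)/def2-TZVP: this step's barrier moves by -2.8 kcal/mol between the two. Among the 476 steps of its class computed alike the median move is -2.9 kcal/mol; between -3.5 kcal/mol and -2.3 kcal/mol lie eight of ten: this step lies inside that span. For a next step of this class computed alike: add the class's median to the barrier at B3LYP-D3(BJ)/def2-SVP and allow for 0.6 kcal/mol: so near the sum came to the barrier at B3LYP-D3(BJ)/def2-TZVP in eight of ten or more of these steps. Held against this step: the sum, 35.6 kcal/mol, lies 0.1 kcal/mol from the barrier at B3LYP-D3(BJ)/def2-TZVP, 35.7 kcal/mol: inside the allowance.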